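Take the acetyl group. In `CC(=O)[CH:1]=[N+:7]=[N-:8]` it stands on C1, a carbon that also carries one hydrogen and is joined to N7, with N8 at the end of the chain. The other partner, `CCC/[CH:5]=[CH:6]/C`, has a double bond between C5 and C6. C5 carries a propyl chain and C6 carries a methyl group. The product drawn is `CCC[C@@H:5]1[N:8]=[N:7][C@@H:1](C(C)=O)[C@H:6]1C`.

The step drawn here, read from left to right, is a 1,3-dipolar cycloaddition of a diazo compound to an alkene.

Two bonds form. The new bond C1-C6 joins the carbon with the acetyl group to the carbon with the methyl group. The new bond N8-C5 joins the end nitrogen to the carbon with the propyl chain. C1-N7 drops to a single bond, and C6-C5 drops to a single bond too. The product is a five-membered ring made of C1, C6, C5, N8 and N7.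

The saddle point and the minima on both sides were optimised at B3LYP-D3(BJ)/def2-SVP, and every other level here is a single point on those structures. At the saddle point the reacting atoms form a ring of five atoms. The acetyl group there is s-trans, with its oxygen on the side of its bond to C1 away from the double bond C1-N7.

Anyone planning this step wants a barrier, and a barrier always belongs to a level. What does changing the level do to the number for this one saddle point? And how high is the barrier at each level?

The setting, unless another is named: electronic energy, B3LYP-D3(BJ)/def2-SVP, the gas phase, with a barrier measured from the separated molecules.

Take a change of basis set to begin with. From B3LYP-D3(BJ)/def2-SVP to B3LYP-D3(BJ)/6-31G(d)//B3LYP-D3(BJ)/def2-SVP the barrier, counted from the separated molecules, falls by 1.5 kcal/mol; both barriers are in electronic energy in the gas phase. The remaining level has another functional as well as another basis set. From B3LYP-D3(BJ)/def2-SVP to ωB97X-D/def2-TZVP//B3LYP-D3(BJ)/def2-SVP the barrier, counted from the separated molecules, rises by 6.4 kcal/mol; both barriers are in electronic energy in the gas phase.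

What, then, are the barriers themselves? Keeping the structures of the saddle point and of the minima on both sides as B3LYP-D3(BJ)/def2-SVP gave them, the barrier in electronic energy above the separated molecules in the gas phase is 16.6 kcal/mol at B3LYP-D3(BJ)/def2-SVP, 15.1 kcal/mol at B3LYP-D3(BJ)/6-31G(d) and 23.0 kcal/mol at ωB97X-D/def2-TZVP.

Now the whole change from the two partners to the ring. The geometry's own level gives a -24.9 kcal/mol reaction energy at B3LYP-D3(BJ)/def2-SVP in the gas phase, in electronic energy, between the separate, relaxed molecules of the two sides. For the change of basis set, the calculation has a -27.6 kcal/mol reaction energy at B3LYP-D3(BJ)/6-31G(d)//B3LYP-D3(BJ)/def2-SVP in the gas phase, in electronic energy, between the separate, relaxed molecules of the two sides. The remaining level gives a -28.4 kcal/mol reaction energy at ωB97X-D/def2-TZVP//B3LYP-D3(BJ)/def2-SVP in the gas phase, in electronic energy, between the separate, relaxed molecules of the two sides.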